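Which bonds have to be made and which have to change in `C[C:9]([CH:5]=[CH2:1])=[CH2:7].CO/[CH:6]=[CH:4]/C=O>>CO[C@H:6]1[CH2:1][CH:5]=[C:9](C)[CH2:7][C@@H:4]1C=O`? Two new bonds form, C1-C6 and C7-C4. No bond is broken as drawn.

What happens to the double bonds already there? In `C[C:9]([CH:5]=[CH2:1])=[CH2:7]` the carbon chain runs C1, C5, C9, C7, with the double bonds C1-C5 and C9-C7 joined by the single bond C5-C9. In `CO/[CH:6]=[CH:4]/C=O` the double bond is C6-C4. Going across to the drawn product, C1-C5 drops to a single bond, C9-C7 drops to a single bond and C6-C4 drops to a single bond, while C5-C9 rises to a double bond.

What does the product look like? The six carbons C1, C5, C9, C7, C4 and C6 close into one ring, with the methoxy group on C6, the formyl group on C4 and the methyl group on C9.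

As drawn, from left to right, this step is a Diels-Alder reaction.

Where do the structures behind the energies come from? The saddle point and the minima on both sides were optimised at B3LYP-D3(BJ)/def2-SVP. At the saddle point the reacting atoms form a ring of six atoms; the approach is exo, and the formyl C=O is s-cis to the C6-C4 double bond. The levels B3LYP-D3(BJ)/6-31G(d) and B3LYP-D3(BJ)/def2-TZVP enter as single points on those geometries.

What does each of these levels do to the barrier, and how high does the barrier stand at each? What follows is electronic energy at B3LYP-D3(BJ)/def2-SVP in the gas phase, with each barrier counted from the separated molecules, wherever nothing else is named.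

Taking the basis sets in turn, set against B3LYP-D3(BJ)/def2-SVP, B3LYP-D3(BJ)/6-31G(d)//B3LYP-D3(BJ)/def2-SVP moves the barrier, counted from the separated molecules, by 0.6 kcal/mol: the two values count as about the same; both barriers are in electronic energy in the gas phase. With the next basis set, set against B3LYP-D3(BJ)/def2-SVP, B3LYP-D3(BJ)/def2-TZVP//B3LYP-D3(BJ)/def2-SVP raises the barrier, counted from the separated molecules, by 4.8 kcal/mol; both barriers are in electronic energy in the gas phase.

How high is the barrier itself? For the optimised structures the calculation gives a barrier that comes to 18.8 kcal/mol above the separated molecules, in electronic energy at B3LYP-D3(BJ)/def2-SVP in the gas phase. The first single point yields a barrier that comes to 18.2 kcal/mol above the separated molecules, in electronic energy at B3LYP-D3(BJ)/6-31G(d)//B3LYP-D3(BJ)/def2-SVP in the gas phase. The second single point yields a barrier that comes to 23.6 kcal/mol above the separated molecules, in electronic energy at B3LYP-D3(BJ)/def2-TZVP//B3LYP-D3(BJ)/def2-SVP in the gas phase.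

What energy lies between the two sides of the step? The optimised minima have a reaction energy of -36.5 kcal/mol between the separate, relaxed molecules of the two sides, in electronic energy at B3LYP-D3(BJ)/def2-SVP in the gas phase. The first single point yields a reaction energy of -36.4 kcal/mol between the separate, relaxed molecules of the two sides, in electronic energy at B3LYP-D3(BJ)/6-31G(d)//B3LYP-D3(BJ)/def2-SVP in the gas phase. The second single point yields a reaction energy of -28.3 kcal/mol between the separate, relaxed molecules of the two sides, in electronic energy at B3LYP-D3(BJ)/def2-TZVP//B3LYP-D3(BJ)/def2-SVP in the gas phase. Outside that comparison, ωB97M-V/def2-TZVP, which benchmarks usually find more accurate, gives this step a barrier of 25.7 kcal/mol and a reaction energy of -38.3 kcal/mol on the same geometries.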